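`O=C(C(F)(F)F)[C:5]#[N+:7][S-:6].COC[C:3](c1ncco1)=[O:8]`

Two bonds have to be made, C5-O8 and S6-C3, in the step `O=C(C(F)(F)F)[C:5]#[N+:7][S-:6].COC[C:3](c1ncco1)=[O:8]>>COC[C@@:3]1(c2ncco2)[S:6][N:7]=[C:5](C(=O)C(F)(F)F)[O:8]1`. None of the drawn bonds has to break outright. C5-N7 is drawn triple on the left and double on the right. O8-C3 is drawn double on the left and single on the right, so it drops to a single bond. The step drawn here, read from left to right, is a 1,3-dipolar cycloaddition of a nitrile sulfide to a carbonyl group.

In the nitrile sulfide, a chain runs from C5 through N7 to S6, with a formal positive charge on N7 and a formal negative charge on S6. C5 also carries a trifluoroacetyl group. In the carbonyl partner, O8 is doubly bonded to C3, and C3 also carries a methoxymethyl group and a five-membered ring holding oxygen and nitrogen. These groups stay where they are in the step as drawn.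

Each new bond joins the two partners. S6 starts with N7 as its one neighbour and ends with N7 and C3. O8 starts with C3 alone and ends with C3 and C5. C3 goes from three neighbours to four. Read around the product, the new ring runs C3, S6, N7, C5, O8, and the formal charges on N7 and S6 are gone. The product holds a second five-membered ring.

The setting, unless another is named: electronic energy, B3LYP-D3(BJ)/def2-SVP, the gas phase, with a barrier measured from the complex of the two partners. The bond orders are of Wiberg's kind, in the IAO basis. In the calculation, the path runs in one stage. The atoms to watch on the path are those of C5-O8 and S6-C3. 3% of the way along the stretch of the path in which the bonds change, the electronic energy at B3LYP-D3(BJ)/def2-SVP in the gas phase lies 5.8 kcal/mol above the complex of the two partners; C5-O8 measures 2.47 Å (bond order 0.04), S6-C3 measures 2.99 Å (0.06).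

Where does the transition state lie? The transition state comes at 45% of the stretch of the path in which the bonds change.

How high does it stand? The calculation gives an 11.8 kcal/mol barrier above the complex of the two partners, in electronic energy at B3LYP-D3(BJ)/def2-SVP in the gas phase, with a 12.5 kcal/mol barrier above the complex of the two partners, in electronic energy at ωB97M-V/def2-TZVP//B3LYP-D3(BJ)/def2-SVP in the gas phase beside it.

How far have the two forming bonds moved by that point? At the transition state the two forming bonds stand, on average, at 31% of their change in bond order; under 40% counts as early and over 60% as late, so it is early; the per cent of the stretch measures something else, the place on the way.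

How long are C5-O8 and S6-C3 at that point? 45% of the way along the stretch of the path in which the bonds change, the electronic energy at B3LYP-D3(BJ)/def2-SVP in the gas phase lies 11.8 kcal/mol above the complex of the two partners; C5-O8 measures 1.95 Å (bond order 0.32), S6-C3 measures 2.63 Å (0.27). From the point at 45% of that stretch the energy has 32.5 kcal/mol yet to fall to the minimum at the product end of the path. The step as a whole has a -20.7 kcal/mol reaction energy between the minima at the two ends of the path, in electronic energy at B3LYP-D3(BJ)/def2-SVP in the gas phase. B3LYP-D3(BJ)/def2-SVP puts this step's reaction energy too high: on the same geometries ωB97M-V/def2-TZVP gives -33.6 kcal/mol.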